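`C/[CH:4]=[CH:3]\[CH:5]=[CH:6]/N`

The bonds change within a ring of four atoms at the saddle point: C4, C3, C5 and C6. In the open-chain reactant `C/[CH:4]=[CH:3]\[CH:5]=[CH:6]/N` these four carbons make up the chain of a diene. C4 carries a methyl group and C6 carries an amino group. C3 and C5 sit between them, each bearing one hydrogen atom. The product `C[CH:4]1[CH:3]=[CH:5][CH:6]1N` is a cyclobutene in which the same four carbons are the ring members. Reading the two drawings side by side gives the whole bookkeeping of the step. C6-C4 forms and closes the chain end to end. C6-C5 drops to a single bond. C3-C4 drops to a single bond as well. C5-C3 rises to a double bond. One bond forms and none breaks, so the step is an isomerisation with no atom leaving the molecule.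

The saddle point and the minima on both sides of it were optimised at B3LYP-D3(BJ)/def2-SVP in the gas phase. Every other level enters as a single point on those geometries. What then remains open concerns the energy alone. How high is the barrier for closing the chain? How does that number differ once the dispersion term is left out, and how does it differ at another level altogether? For the convention of the energies, unless something else is named, an energy here is an electronic energy at B3LYP-D3(BJ)/def2-SVP in the gas phase, and a barrier is counted from the minimum at the reactant end of the path.

The shifts come before the barriers themselves. Regarding the dispersion correction, at B3LYP-D3(BJ)/def2-SVP, in electronic energy, the D3(BJ) dispersion term moves the barrier, counted from the minimum at the reactant end of the path, by 0.3 kcal/mol, which counts as about the same. For the remaining level, in electronic energy in the gas phase, the change from B3LYP-D3(BJ)/def2-SVP to M06-2X/def2-TZVP//B3LYP-D3(BJ)/def2-SVP raises the barrier, counted from the minimum at the reactant end of the path, by 3.8 kcal/mol.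

The barriers themselves can now be set side by side for this one ring closure. In the calculation, on the geometries optimised at B3LYP-D3(BJ)/def2-SVP, the saddle point's and those of the minima on both sides, the barrier in electronic energy above the minimum at the reactant end of the path in the gas phase comes to 57.0 kcal/mol at B3LYP-D3(BJ)/def2-SVP, 57.3 kcal/mol at B3LYP/def2-SVP and 60.7 kcal/mol at M06-2X/def2-TZVP.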